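`C[C:8](=[O:6])[C:10](C(F)F)=[C:2]=[O:3].[CH:1]#[CH:7]`

You asked me this: when only the group on C10 changes, which other quantity moves along with the barrier?

Let us draw the reaction, work through the structures, and keep that one question in view. Here is the difluoromethyl member with its reacting atoms numbered: `C[C:8](=[O:6])[C:10](C(F)F)=[C:2]=[O:3].[CH:1]#[CH:7]>>C[c:8]1[o:6][cH:1][cH:7][c:2](=[O:3])[c:10]1C(F)F`. On the left stand `CC(=O)C(=C=O)C(F)F` and `C#C`, and on the right stands `Cc1occc(=O)c1C(F)F`. The product carries a six-membered ring with one oxygen in it.

Now read the labels. O6 is the ketone oxygen on C8, C2 carries O3 and is doubly bonded to C10, and C1 and C7 are the two carbons of the triple bond. O6-C1 forms, and C2-C7 forms. These two new bonds close the ring through O6, C1, C7, C2, C10 and C8. Within that ring, C8-C10 rises to a double bond, O6-C8 drops to a single bond, C10-C2 drops to a single bond, and C1-C7 drops to a double bond. The other ten members carry the same labels and make the same bond changes.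

What differs, then? Only the group on C10. C10 is joined to C2 and C8, and it belongs to neither new bond, so the varied group stands on a ring atom one bond away from C2, an end of one new bond.

The eleven groups fall into three sets as drawn. Four are plain carbon groups. Ethyl and isobutyl reach C10 through a methylene end, and isopropyl and cyclopentyl reach it through a carbon with two carbon neighbours. Three have a carbon bearing other atoms: difluoromethyl, which you have just seen, trifluoromethyl in `C[C:8](=[O:6])[C:10](=[C:2]=[O:3])C(F)(F)F`, and dimethoxymethyl in `COC(OC)[C:10](=[C:2]=[O:3])[C:8](C)=[O:6]`. Four are unsaturated rings. The five-membered ones are 2-furyl in `C[C:8](=[O:6])[C:10](=[C:2]=[O:3])c1ccco1` and oxazol-2-yl in `C[C:8](=[O:6])[C:10](=[C:2]=[O:3])c1ncco1`. The six-membered ones are 2-pyridyl in `C[C:8](=[O:6])[C:10](=[C:2]=[O:3])c1ccccn1` and 4-pyridyl in `C[C:8](=[O:6])[C:10](=[C:2]=[O:3])c1ccncc1`. In 2-pyridyl the ring nitrogen stands next to the carbon joined to C10, and in 4-pyridyl it stands opposite that carbon. In oxazol-2-yl the carbon joined to C10 lies between the ring nitrogen and the ring oxygen.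

Do the barriers sort by these three sets? Does the place of a ring nitrogen show up in them?

From here on, barriers are counted from the separated molecules; unless something else is named they are given in electronic energy, in the gas phase, at ωB97M-V/def2-TZVP//B3LYP-D3(BJ)/def2-SVP. Begin with the member you have already met, set beside a plain carbon group: the barrier in electronic energy above the separated molecules at ωB97M-V/def2-TZVP//B3LYP-D3(BJ)/def2-SVP in the gas phase for the difluoromethyl member, 21.8 kcal/mol, is lower than that for the ethyl member, 25.0 kcal/mol. Two of the rings make the next pair, and the barrier in electronic energy above the separated molecules at ωB97M-V/def2-TZVP//B3LYP-D3(BJ)/def2-SVP in the gas phase for the 2-furyl member, 23.3 kcal/mol, and that for the 4-pyridyl member, 23.1 kcal/mol, are about the same. Among the plain carbon groups, the barrier in electronic energy above the separated molecules at ωB97M-V/def2-TZVP//B3LYP-D3(BJ)/def2-SVP in the gas phase for the isobutyl member, 24.6 kcal/mol, and that for the cyclopentyl member, 25.1 kcal/mol, are about the same. Now cross the sets with the trifluoromethyl and 2-pyridyl groups: the barrier in electronic energy above the separated molecules at ωB97M-V/def2-TZVP//B3LYP-D3(BJ)/def2-SVP in the gas phase for the 2-pyridyl member, 26.4 kcal/mol, is higher than that for the trifluoromethyl member, 22.4 kcal/mol. Cross them again with the isopropyl and oxazol-2-yl groups: the barrier in electronic energy above the separated molecules at ωB97M-V/def2-TZVP//B3LYP-D3(BJ)/def2-SVP in the gas phase for the isopropyl member, 25.6 kcal/mol, is higher than that for the oxazol-2-yl member, 22.4 kcal/mol. That leaves the dimethoxymethyl group, which comes with a 24.9 kcal/mol barrier in electronic energy above the separated molecules at ωB97M-V/def2-TZVP//B3LYP-D3(BJ)/def2-SVP in the gas phase for the dimethoxymethyl member. All these barriers span a range of 4.6 kcal/mol between the lowest and the highest value of the barrier in electronic energy above the separated molecules at ωB97M-V/def2-TZVP//B3LYP-D3(BJ)/def2-SVP in the gas phase in the series.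

Now for your question, one quantity at a time. The candidate to try now is the energy of the whole reaction. The difluoromethyl group comes with a reaction energy of -60.2 kcal/mol in electronic energy between the separate, relaxed molecules of the two sides at ωB97M-V/def2-TZVP//B3LYP-D3(BJ)/def2-SVP in the gas phase for the difluoromethyl member. The trifluoromethyl group comes with a reaction energy of -56.4 kcal/mol in electronic energy between the separate, relaxed molecules of the two sides at ωB97M-V/def2-TZVP//B3LYP-D3(BJ)/def2-SVP in the gas phase for the trifluoromethyl member. Among the plain carbon groups, take ethyl, with a reaction energy of -59.3 kcal/mol in electronic energy between the separate, relaxed molecules of the two sides at ωB97M-V/def2-TZVP//B3LYP-D3(BJ)/def2-SVP in the gas phase for the ethyl member. Among the rings, take 2-pyridyl, with a reaction energy of -56.0 kcal/mol in electronic energy between the separate, relaxed molecules of the two sides at ωB97M-V/def2-TZVP//B3LYP-D3(BJ)/def2-SVP in the gas phase for the 2-pyridyl member, and then 2-furyl, with a reaction energy of -59.5 kcal/mol in electronic energy between the separate, relaxed molecules of the two sides at ωB97M-V/def2-TZVP//B3LYP-D3(BJ)/def2-SVP in the gas phase for the 2-furyl member. Does the reaction energy go along with the barrier here?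

Among the eleven members, in fifteen of the twenty-two pairs that differ in both, the lower barrier in electronic energy above the separated molecules at ωB97M-V/def2-TZVP//B3LYP-D3(BJ)/def2-SVP in the gas phase goes with the lower reaction energy between the separate, relaxed molecules of the two sides, in the other seven with the higher: the two do not go one way together; in fourteen further pairs the barrier differs though the reaction energy does not.

Now to the saddle point itself. For what comes next, bond orders are Wiberg bond orders in the IAO basis and charges are IAO charges, at B3LYP-D3(BJ)/def2-SVP. Where along the path does the saddle point stand? The transition state is early in all eleven members. For the two new bonds as a pair, on average the two forming bonds stand at 23% of their change in bond order at the transition state of the difluoromethyl member, and on average the two forming bonds stand at 26% of their change in bond order at the transition state of the dimethoxymethyl member. For a plain carbon group, on average the two forming bonds stand at 23% of their change in bond order at the transition state of the ethyl member.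

Which of the two new bonds has come further? For the difluoromethyl and trifluoromethyl groups the calculation is clear: at the transition state of the difluoromethyl member, O6-C1 is less advanced than C2-C7, and at the transition state of the trifluoromethyl member, O6-C1 is less advanced than C2-C7. Two of the rings come next: at the transition state of the 2-pyridyl member, O6-C1 is less advanced than C2-C7, and C2-C7 is further along than O6-C1 at the transition state of the oxazol-2-yl member. The remaining ring to name here is 2-furyl: C2-C7 is further along than O6-C1 at the transition state of the 2-furyl member.

How evenly do the bonds change, set by set? Read each value beside the barrier of its member. Two members of the set with a carbon bearing other atoms have a synchronicity of 0.65 at the transition state of the difluoromethyl member and a synchronicity of 0.68 at the transition state of the trifluoromethyl member. The dimethoxymethyl group, from the same set, has a synchronicity of 0.79 at the transition state of the dimethoxymethyl member. Three of the rings show a synchronicity of 0.66 at the transition state of the 2-pyridyl member, a synchronicity of 0.66 at the transition state of the oxazol-2-yl member and a synchronicity of 0.67 at the transition state of the 2-furyl member. The fourth ring has a synchronicity of 0.70 at the transition state of the 4-pyridyl member. Among the plain carbon groups, the two with a methylene end have a synchronicity of 0.71 at the transition state of the ethyl member and a synchronicity of 0.70 at the transition state of the isobutyl member. The two with a branching carbon have a synchronicity of 0.71 at the transition state of the isopropyl member and a synchronicity of 0.71 at the transition state of the cyclopentyl member.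

One further quantity is worth a look: what does the charge on the ketone oxygen do from set to set? Two members of the set with a carbon bearing other atoms give O6 with a charge of -0.42 e at the transition state of the difluoromethyl member and O6 with a charge of -0.42 e at the transition state of the trifluoromethyl member. One plain carbon group and one ring give O6 with a charge of -0.44 e at the transition state of the ethyl member and O6 with a charge of -0.43 e at the transition state of the 2-pyridyl member.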